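`O=[C:3]1[O:5][C@@H:10]2[CH:1]=[CH:8][C@@:11]1(F)[CH:6]=[CH:4]2>>O=[C:3]=[O:5].F[c:11]1[cH:8][cH:1][cH:10][cH:4][cH:6]1`

`O=[C:3]1[O:5][C@@H:10]2[CH:1]=[CH:8][C@@:11]1(F)[CH:6]=[C:4]2C1CC1>>O=[C:3]=[O:5].F[c:11]1[cH:8][cH:1][cH:10][c:4](C2CC2)[cH:6]1`

As drawn, from left to right, either reaction is a retro-Diels-Alder loss of carbon dioxide from the bicyclic adduct of a 2-pyrone and an alkyne.

Same in both: a bicyclic lactone with two bridgehead carbons, C10 and C11. C11 carries the fluorine, C10 a hydrogen. Three bridges link them: O5 and C3 (the carbonyl carbon), C1 and C8 with a double bond between them, and C4 and C6 with another. Lactone bridge, atom by atom: C10 to O5, O5 to C3, C3 to C11.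

Bond changes, identical for both: two bonds break, C11-C3 and C10-O5, and no bond forms between atoms that stand apart in the reactant. O5-C3 rises to a double bond. C11-C8, C11-C6, C1-C10 and C10-C4 gain double-bond character.

The one change: the hydrogen member has a hydrogen on C4, and the cyclopropyl member has a cyclopropyl group there, attached through one of its ring carbons. C4 is an end of neither breaking bond. It sits next to C10, an end of C10-O5, and C6 joins it to C11.

Products: carbon dioxide in both. The hydrogen member also gives fluorobenzene. The cyclopropyl member gives a fluorobenzene with the cyclopropyl group on C4, and C6 lies between the two substituted ring carbons.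

The numbers compared are electronic energies in the gas phase; two barriers that lie 1.0 kcal/mol or less apart count as too close to call; no structure is optimised anew for either level: the geometries are those of B3LYP-D3(BJ)/def2-SVP; the two barriers have the same kind of zero: the reactant at its lowest located minimum.

The hydrogen member's barrier stands at 13.1 kcal/mol and the cyclopropyl member's at 14.3 kcal/mol at B3LYP-D3(BJ)/def2-SVP; the gap is 1.2 kcal/mol, and the lower barrier is the hydrogen member's.

At ωB97M-V/def2-TZVP, the hydrogen member has a barrier of 18.0 kcal/mol and the cyclopropyl member one of 19.3 kcal/mol: the hydrogen member has the lower barrier, by 1.3 kcal/mol.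

With the change of level the hydrogen member's barrier moves by +4.9 kcal/mol and the cyclopropyl member's by +5.0 kcal/mol; taken as the cyclopropyl member's barrier less the hydrogen member's, the gap is +1.2 kcal/mol at B3LYP-D3(BJ)/def2-SVP and +1.3 kcal/mol at ωB97M-V/def2-TZVP, a move of 0.1 kcal/mol.

Across 329 counted pairs of 247 reactions in this class, a gap moves by 0.2 kcal/mol in the median where a barrier moves by 4.9 kcal/mol (sizes alone), and by 0.4 kcal/mol or less in eight pairs of ten; 129 of the pairs have a gap that is called at B3LYP-D3(BJ)/def2-SVP: at ωB97M-V/def2-TZVP the order is kept in 118 of these, turned round in none and too close to call in 11; this pair is among those counted.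

With a further pair of the class in view, what the gap is at B3LYP-D3(BJ)/def2-SVP serves as the estimate at ωB97M-V/def2-TZVP, and eight of ten stay within 0.4 kcal/mol of that; a barrier by itself moves by 4.9 kcal/mol in the median, at least twice as far as a gap (0.2 kcal/mol); none of these numbers says how accurate either level is.

For this pair the gap's move is 0.1 kcal/mol: within the 0.4 kcal/mol that covers eight cases of ten; the hydrogen member has the lower barrier at B3LYP-D3(BJ)/def2-SVP and at ωB97M-V/def2-TZVP alike: the order holds.

How often such an estimate holds was counted on some computed cases of the class; for further cases it may hold less often.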